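To the forecaster the first thought was of a four-centre fragmentation in which several carbon-carbon bonds would have to change at once. The reaction is `C[CH2:6][CH2:2][C@:8](C)(N)[CH:4]=O>>C[C:8](N)=[CH2:2].C[CH2:6][CH:4]=O`. As drawn, the reactant `C[CH2:6][CH2:2][C@:8](C)(N)[CH:4]=O` carries an amino group, a methyl group, the formyl carbon C4 and the chain carbon C2 on the quaternary carbon C8. Between reactant and products C8-C4 breaks, C2-C6 breaks and C6-C4 forms. The products are `[CH2:2]=[C:8](C)N` and `C[CH2:6][CH:4]=O`. The four reacting atoms C4, C8, C2 and C6 make up a four-membered ring at the saddle point.

The forecaster reasoned that such a ring could not keep good orbital overlap for all three events at once. It reasoned that orbital symmetry would give a shift of this kind no help, so the barrier should be very high. The forecaster thought that the substituents would moderate this. The amino group was expected to stabilise radical or cationic character arising on C8 as C8-C4 loosens, and the formyl group on C4 was expected to accept spin or charge well. The forecaster inferred that C8-C4 would be stretched further than C2-C6, and that the barrier would come down from what a bare hydrocarbon would show. With both breaking bonds pictured as roughly equally far gone, the forecaster expected a central transition state.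

The geometry comes before the energies. The saddle point shows C6-C4 at 2.05 Å and C8-C4 at 1.75 Å and C2-C6 at 2.31 Å at the transition state. On the two breaking bonds: C8-C4 at the transition state, 1.75 Å, is shorter than C2-C6, 2.31 Å. For what follows, charges are IAO charges and bond orders are Wiberg bond orders in the IAO basis, at B3LYP-D3(BJ)/def2-SVP on the data set's geometries. In bond order, the bond order of C8-C4 at the transition state, 0.57, is larger than that of C2-C6, 0.29. The forming bond appears as C6-C4 with a bond order of 0.44 at the transition state, and the fourth side of the ring as C8-C2 with a bond order of 1.16. On how far each breaking bond has changed: C8-C4 stands at 39% of its change in bond order, and C2-C6 stands at 71% of its change in bond order. For the forming bond, C6-C4 stands at 44% of its change in bond order. Over the set, the three forming and breaking bonds have made 51% of their change in bond order on average. The charges around the ring are 0.20 e on C4, 0.12 e on C8 and -0.30 e on C6.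

The question of height needs a convention: the level is B3LYP-D3/TZVP in the gas phase and the energies are given in electronic energy, unless something else is named; a barrier is counted from the reactant as the data set optimised it on its own. Bond orders and charges are ours, at B3LYP-D3(BJ)/def2-SVP on the geometries of the RGD1 data set; the energies are that set's own, at B3LYP-D3/TZVP; the set assigned the saddle point to this reaction with a trained classifier, and it reports no path followed from it at a DFT level. The calculation gives an 86.5 kcal/mol barrier in electronic energy at B3LYP-D3/TZVP in the gas phase (above the reactant as the data set optimised it on its own). Between the two sides it gives a reaction energy in electronic energy at B3LYP-D3/TZVP in the gas phase (between the molecules of the two sides, each as the data set optimised it on its own) that comes to 13.7 kcal/mol. For the back reaction it gives a reverse barrier of 72.7 kcal/mol in electronic energy at B3LYP-D3/TZVP in the gas phase (above the separate products, each as the data set optimised it on its own).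

The verdicts can now be set down item by item. On the barrier: the blind forecast of 75.0 kcal/mol for the barrier in electronic energy at B3LYP-D3/TZVP in the gas phase (above the reactant as the data set optimised it on its own) was 11.5 kcal/mol too low. On the bond at the quaternary carbon: the blind forecast of 2.30 Å for C8-C4 at the transition state was 0.55 Å too long. On the chain bond: the forecast of 2.15 Å for C2-C6 was 0.16 Å too short. On the position of the saddle point: the blind forecast that the transition state would be central holds: this is a central transition state.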